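`C=C/[CH:4]=[CH:1]\[CH:8]=[CH:2]/[CH2:7]C(C)(C)C>>C=C[CH2:4]/[CH:1]=[CH:8]\[CH:2]=[CH:7]\C(C)(C)C`

`C=C/[CH:4]=[CH:1]\[CH:8]=[CH:2]/[CH2:7]c1ccc(F)cc1>>C=C[CH2:4]/[CH:1]=[CH:8]\[CH:2]=[CH:7]\c1ccc(F)cc1`

The two reactions drawn here belong to one class: read from left to right, each is a [1,5]-sigmatropic hydrogen shift.

In both reactions the same chain of atoms carries the change: a terminal vinyl group stands on C4, C4 is double-bonded to C1, C1 is joined to C8, C8 is double-bonded to C2, and C2 is joined to C7, a saturated carbon that holds H7. Each reactant is a conjugated triene with this saturated carbon at its end. In the tert-butyl member and the 4-fluorophenyl member alike, one bond forms, H7-C4, and one breaks, H7-C7. Along the stretch of five carbons between them, C7-C2 rises to a double bond, C2-C8 drops to a single bond, C8-C1 rises to a double bond, and C1-C4 drops to a single bond. The one group that is changed sits on C7, a reacting atom that loses its bond to H7. In the tert-butyl member, C7 is joined to a quaternary carbon bearing three methyl groups; in the 4-fluorophenyl member, it is joined to a benzene ring with fluorine para to that link. Each product is a conjugated diene that ends in the changed group at C7, and its other end, C1, is joined to C4, now a saturated carbon that holds the former H7 and the vinyl group.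

Either member's barrier starts from the reactant at its lowest located minimum; both kinds of energy are computed on one set of geometries, optimised at B3LYP-D3(BJ)/def2-SVP, with the harmonic frequencies from there; which barrier is the lower is said only for gaps over 1.0 kcal/mol; the numbers compared are barriers at B3LYP-D3(BJ)/def2-SVP in the gas phase; for the free energies every molecule counts as an ideal gas at 1 atm and 298.15 K.

For the tert-butyl member the barrier in electronic energy is 40.2 kcal/mol, for the 4-fluorophenyl member it is 35.9 kcal/mol, a gap of 4.3 kcal/mol with the 4-fluorophenyl member as the lower.

The tert-butyl member's barrier stands at 37.5 kcal/mol and the 4-fluorophenyl member's at 34.6 kcal/mol in free energy: the 4-fluorophenyl member has the lower barrier, by 2.9 kcal/mol.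

Going from electronic energy to free energy, the barrier of the tert-butyl member moves by -2.7 kcal/mol, that of the 4-fluorophenyl member by -1.3 kcal/mol; the 4-fluorophenyl member's barrier less the tert-butyl member's makes a gap of -4.3 kcal/mol before the change and of -2.9 kcal/mol after, a move of 1.4 kcal/mol.

Across 146 counted pairs of 105 reactions in this class, the sizes of the moves have these medians: 1.7 kcal/mol for a barrier, 0.3 kcal/mol for a gap; for eight of ten gaps the move is 0.8 kcal/mol or less; among the 58 pairs with a called gap in electronic energy the order is the same in free energy for 53, the other way round for none and too close to call for 5; the count takes in this pair too.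

As for a further pair of this class, the gap in electronic energy stands for the gap in free energy, give or take 0.8 kcal/mol in eight cases of ten; against a gap's 0.3 kcal/mol, a barrier's own median move is 1.7 kcal/mol: twice as much or more; how true the harmonic treatment is lies outside these numbers.

The gap of this pair moves by 1.4 kcal/mol, which lies beyond the 0.8 kcal/mol that covers eight cases of ten; and the order stands: the lower barrier is the 4-fluorophenyl member's in electronic energy and in free energy.

How often such an estimate holds was counted on some computed cases of the class; for further cases it may hold less often.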